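`c1cc([C:10]([CH:2]=[C:6]=[O:3])=[O:9])ccn1.C[C:1]#[CH:5]>>C[c:1]1[c:6](=[O:3])[cH:2][c:10](-c2ccncc2)[o:9][cH:5]1`

`Br[C:10]([CH:2]=[C:6]=[O:3])=[O:9].C[C:1]#[CH:5]>>C[c:1]1[c:6](=[O:3])[cH:2][c:10](Br)[o:9][cH:5]1`

One class holds both reactions shown: taken from left to right as drawn, either one is a [4+2] cycloaddition of an alpha-oxoketene with an alkyne to a 4H-pyran-4-one.

The 4-pyridyl member and the bromo member have the same alkyne on the left-hand side: C1-C5 with its triple bond, a methyl group on C1 and a hydrogen on C5. Beside it in each member stands an alpha-oxoketene, in which C10 carries O9 as a carbonyl oxygen and is joined to C2, and C2 is joined by a double bond to C6, the ketene carbon that bears O3. The right-hand side of each member is one molecule, with a six-membered ring of C1, C6, C2, C10, O9 and C5. Two bonds form, O9-C5 and C6-C1, and the left-hand side has neither. No bond between two labelled atoms is gone. Within the ring, C10-C2 rises to a double bond, O9-C10 and C2-C6 each drop to a single bond, and the triple bond C5-C1 becomes a double bond. The changed group is the one on C10: a 4-pyridyl ring in the 4-pyridyl member, a bromine atom in the bromo member. It stands on C10 on the left-hand side and on the right-hand side, where C10 is the ring atom between O9 and C2. C10 is itself an atom whose bonds change, and it is bonded to O9, one end of the new bond O9-C5.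

For both members the reaction energy is taken between the separate, relaxed molecules of the two sides, right-hand side less left-hand side; lower means more negative or less positive, and a lower member is named only where the two differ by more than 1.0 kcal/mol; neither the kind of energy nor the medium changes: each number is an electronic reaction energy in the gas phase; the structures of reactants and products were optimised once, at B3LYP-D3(BJ)/def2-SVP, and both levels use them.

The 4-pyridyl member's reaction energy at M06-2X/def2-TZVP amounts to -56.6 kcal/mol, the bromo member's to -45.8 kcal/mol: the 4-pyridyl member is lower in reaction energy by 10.8 kcal/mol.

At ωB97M-V/def2-TZVP the reaction energy of the 4-pyridyl member is -56.1 kcal/mol and that of the bromo member -45.6 kcal/mol; the 4-pyridyl member's reaction energy is the lower of the two, by 10.5 kcal/mol.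

The bromo member's reaction energy less the 4-pyridyl member's equals the energy of an exchange on paper, in which the bromo member's reaction runs forwards and the 4-pyridyl member's backwards.

The 4-pyridyl member's reaction energy shifts by +0.5 kcal/mol between M06-2X/def2-TZVP and ωB97M-V/def2-TZVP; the bromo member's shifts by +0.2 kcal/mol; that takes the difference from +10.8 kcal/mol to +10.5 kcal/mol: a change of 0.3 kcal/mol.

Within the class (333 counted pairs from 229 reactions), by size, reaction energies shift by 0.5 kcal/mol in the median and differences change by 0.3 kcal/mol; eight in ten differences change by no more than 0.6 kcal/mol; for the 214 pairs that can be ranked at M06-2X/def2-TZVP, the ranking at ωB97M-V/def2-TZVP is the same in 202, reversed in none and too close to call in 12; this pair is part of that count.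

On a further pair from this class, take the difference at ωB97M-V/def2-TZVP to be its value at M06-2X/def2-TZVP: within 0.6 kcal/mol of that value eight times out of ten; the lower member stays the lower in 202 of 214 pairs that can be ranked; single reaction energies are shifted more, but less than twice as much: 0.5 kcal/mol against 0.3 kcal/mol in the median; the accuracy of either level is not what these counts test.

The rule, applied to this pair, misses by 0.3 kcal/mol, within the 0.6 kcal/mol allowed; at M06-2X/def2-TZVP as at ωB97M-V/def2-TZVP, the lower reaction energy belongs to the 4-pyridyl member.

How often such an estimate holds was counted on some computed cases of the class; for further cases it may hold less often.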